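How do I read this step from its drawing, before any calculation comes in?

Start with the groups at the reacting atoms, in the step as drawn: `C/[N:5]=[N+:3](\C)[N-:1]C(=O)C(F)(F)F.C[C:2]#[C:7]CC#N>>C[N:5]1[N:3](C)[N:1](C(=O)C(F)(F)F)[C:7](CC#N)=[C:2]1C`.

The step drawn here, read from left to right, is a 1,3-dipolar cycloaddition of an azimine to an alkyne.

On the left, the first molecule is a chain of three nitrogens. N5 carries a methyl group and is double-bonded to N3. N3 carries another methyl group and the formal positive charge. N1 carries the formal negative charge and a trifluoroacetyl group, bound through its carbonyl carbon, whose neighbouring carbon holds three fluorines. The second molecule is an unsymmetrical alkyne, with a triple bond between C2 and C7. C2 carries a methyl group. C7 carries a methylene group, and the cyano group hangs on that methylene, one carbon away from C7. Neither alkyne carbon bears a hydrogen.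

On the right stands one molecule, built around a ring of five atoms: three nitrogens in a row, closed by two carbons. Now compare the two sides, bond by bond. N5-C2 is a new bond, joining the nitrogen end that bears a methyl group to the alkyne carbon that bears a methyl group. N1-C7 is the other new bond, joining the acylated nitrogen to the carbon that bears the methylene. N5-N3 drops to a single bond. C2-C7 is triple on the left and double on the right. No connection between atoms is gone. Each ring nitrogen holds three single bonds, and the product is drawn with no formal charges.

The two levels differ in how the energy is computed, not in the structures: the geometries are those of B3LYP-D3(BJ)/def2-SVP; reaction energies are differences between the separate, relaxed molecules of the two sides; the comparison is of electronic energies in the gas phase. This step's reaction energy reads -55.7 kcal/mol at B3LYP/def2-SVP and -66.5 kcal/mol at B3LYP-D3(BJ)/def2-SVP: a shift of -10.8 kcal/mol. In this class, with 413 steps counted, the same change of level shifts the reaction energy by -8.1 kcal/mol in the median, by -9.8 kcal/mol to -6.8 kcal/mol in eight of ten; this step, one of those counted, lies under that span. As to a further step of the class, take 8.1 kcal/mol off its reaction energy at B3LYP/def2-SVP to estimate the one at B3LYP-D3(BJ)/def2-SVP, allowing 1.7 kcal/mol, that span's farthest reach from its median; what the margin covers is the shift's spread among the counted steps, not the error of either level. For this step the rule yields -55.7 kcal/mol less 8.1 kcal/mol, that is -63.8 kcal/mol, against -66.5 kcal/mol at B3LYP-D3(BJ)/def2-SVP, 2.7 kcal/mol away, outside the margin. On the same geometries the more reliable ωB97M-V/def2-TZVP gives this step a reaction energy of -63.9 kcal/mol.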